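The first thought on seeing the two structures would go to the open ends of the chain. The step is drawn as `COC(=O)[C:6](/[CH:2]=[CH:8]/C1CCC1)=[N+:7]=[N-:9]>>COC(=O)[C:6]1=[CH:2][C@@H:8](C2CCC2)[N:9]=[N:7]1`. In the reactant, C6 carries the ester group, the alkene carbon C2 and the diazo nitrogens N7 and N9, while the far alkene carbon C8 carries a cyclobutyl ring. In the product, a new C8-N9 bond closes the ring, C2-C6 rises to a double bond, and C8-C2 and C6-N7 drop to single bonds. The product holds a five-membered ring with two adjacent nitrogen atoms.

The step drawn here, read from left to right, is a 1,5-electrocyclisation of a vinyldiazo compound to a 3H-pyrazole.

The forecaster reasoned that the ester group would stabilise the diazo carbon C6. It thought that reorganising so comfortable a reactant should carry a price. The ester group was also expected to rotate somewhat out of conjugation as the ring forms. The cyclobutyl ring on C8 should slightly retard the closure and leave the electronics much the same. The forecaster expected a closure accessible near room temperature or somewhat above it, and it guessed a barrier to suit. The forecaster pictured the new C8-N9 bond as still long at the transition state, with the ring just beginning to close. It judged the geometry to be roughly midway, with partial pyramidalisation at C8 and partial bending of the diazo group. The forecaster concluded that the transition state would be central.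

Energies come next: barriers are counted from the minimum at the reactant end of the path; unless something else is named they are given in electronic energy, in the gas phase, at ωB97M-V/def2-TZVP//B3LYP-D3(BJ)/def2-SVP. The calculation gives a barrier of 28.7 kcal/mol in electronic energy above the minimum at the reactant end of the path at ωB97M-V/def2-TZVP//B3LYP-D3(BJ)/def2-SVP in the gas phase. The blind forecast of 22.0 kcal/mol for the barrier in electronic energy above the minimum at the reactant end of the path at ωB97M-V/def2-TZVP//B3LYP-D3(BJ)/def2-SVP in the gas phase was 6.7 kcal/mol too low. The whole step comes with a -7.4 kcal/mol reaction energy in electronic energy between the minima at the two ends of the path at ωB97M-V/def2-TZVP//B3LYP-D3(BJ)/def2-SVP in the gas phase.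

As to the forming ring bond, the optimised transition state has a C8-N9 distance of 2.16 Å at the transition state. The forecast of 2.15 Å for C8-N9 was 0.01 Å too short, which counts as a hit. The closed ring has a C8-N9 distance of 1.47 Å at the product end of the path.

For the electrons, by bond order is meant the Wiberg bond order in the IAO basis, by charge the IAO charge, at B3LYP-D3(BJ)/def2-SVP. The path starts with C8 with a charge of -0.15 e at the reactant end of the path, and the computed structure at the saddle has C8 with a charge of -0.16 e at the transition state. The partner atom of the new bond appears as N9 with a charge of -0.07 e at the reactant end of the path, then as N9 with a charge of -0.10 e at the transition state. The computed structure carries a C8-N9 bond order of 0.45, and C8-N9 has covered 42% of the way to its product bond order. Around the ring it has a C2-C6 bond order of 1.41, a C8-C2 bond order of 1.40 and an N7-N9 bond order of 2.10. Along the path the bonds change in one stage. The blind forecast that the transition state would be central holds: this is a central transition state.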